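What is on the page, before any calculation? The step as drawn is `C/[CH:3]=[CH:2]/CC#N.N#Cc1ccc([C:4](=[O:10])[O:7][OH:9])cc1>>C[C@H:3]1[C@H:2](CC#N)[O:9]1.N#Cc1ccc([C:4]([OH:10])=[O:7])cc1`.

Start with the alkene of the first molecule. C3 carries a methyl group and one hydrogen. C2 carries one hydrogen and a methylene group, and that methylene group leads on to a cyano group. The second molecule has C4 as its carbonyl carbon, with O10 doubly bonded to it and O7 singly bonded. C4 sits on a benzene ring, and a second cyano group stands opposite it on that ring. O7 is joined to O9, and O9 holds H9.

What has to change? C3-O9 and C2-O9 form, and O9-O7 breaks. O9-H9 breaks too, and H9-O10 forms. C3-C2 drops to a single bond, C4-O10 drops to a single bond, and O7-C4 rises to a double bond. One product holds a three-membered ring of two carbons and one oxygen, and the other is a carboxylic acid with its cyano group still in place.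

The step drawn here, read from left to right, is an epoxidation of an alkene by a peracid (the Prilezhaev reaction).

The saddle point and the minima on both sides were optimised at B3LYP-D3(BJ)/def2-SVP, and each other level used here is a single point on those structures. Two things remain open. How high is the saddle point? And how much does that height depend on the level chosen?

Unless something else is named, barriers are counted from the separated molecules and given in electronic energy, in the gas phase, at B3LYP-D3(BJ)/def2-SVP. On that footing, the optimisation itself yields a barrier of 10.6 kcal/mol at B3LYP-D3(BJ)/def2-SVP in the gas phase, in electronic energy, above the separated molecules.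

A sceptic asks next what the same structures yield at other levels, taken one functional after another and one basis set after another. The first single point brings a barrier of 12.9 kcal/mol at B3LYP/6-31G(d)//B3LYP-D3(BJ)/def2-SVP in the gas phase, in electronic energy, above the separated molecules. Next comes a barrier of 14.6 kcal/mol at B3LYP/def2-SVP//B3LYP-D3(BJ)/def2-SVP in the gas phase, in electronic energy, above the separated molecules. The third single point brings a barrier of 15.6 kcal/mol at PBE0-D3(BJ)/def2-TZVP//B3LYP-D3(BJ)/def2-SVP in the gas phase, in electronic energy, above the separated molecules. The remaining one brings a barrier of 20.1 kcal/mol at ωB97X-D/def2-SVP//B3LYP-D3(BJ)/def2-SVP in the gas phase, in electronic energy, above the separated molecules.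

What lies between the two sides of the drawing? The same minima carry a reaction energy of -51.1 kcal/mol at B3LYP-D3(BJ)/def2-SVP in the gas phase, in electronic energy, between the separate, relaxed molecules of the two sides. The first single point brings a reaction energy of -49.7 kcal/mol at B3LYP/6-31G(d)//B3LYP-D3(BJ)/def2-SVP in the gas phase, in electronic energy, between the separate, relaxed molecules of the two sides. Next comes a reaction energy of -51.5 kcal/mol at B3LYP/def2-SVP//B3LYP-D3(BJ)/def2-SVP in the gas phase, in electronic energy, between the separate, relaxed molecules of the two sides. The third brings a reaction energy of -53.2 kcal/mol at PBE0-D3(BJ)/def2-TZVP//B3LYP-D3(BJ)/def2-SVP in the gas phase, in electronic energy, between the separate, relaxed molecules of the two sides. The remaining one brings a reaction energy of -56.9 kcal/mol at ωB97X-D/def2-SVP//B3LYP-D3(BJ)/def2-SVP in the gas phase, in electronic energy, between the separate, relaxed molecules of the two sides.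

One question is left: how great is the distance between each single point and the barrier of the optimisation's own level? Taking the levels in the same order, with B3LYP-D3(BJ)/def2-SVP as the reference, B3LYP/6-31G(d)//B3LYP-D3(BJ)/def2-SVP gives a barrier, counted from the separated molecules, that is 2.3 kcal/mol higher, in electronic energy in the gas phase. Next, with B3LYP-D3(BJ)/def2-SVP as the reference, B3LYP/def2-SVP//B3LYP-D3(BJ)/def2-SVP gives a barrier, counted from the separated molecules, that is 4.0 kcal/mol higher, in electronic energy in the gas phase. Then, with B3LYP-D3(BJ)/def2-SVP as the reference, PBE0-D3(BJ)/def2-TZVP//B3LYP-D3(BJ)/def2-SVP gives a barrier, counted from the separated molecules, that is 5.0 kcal/mol higher, in electronic energy in the gas phase. Finally, with B3LYP-D3(BJ)/def2-SVP as the reference, ωB97X-D/def2-SVP//B3LYP-D3(BJ)/def2-SVP gives a barrier, counted from the separated molecules, that is 9.5 kcal/mol higher, in electronic energy in the gas phase.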